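Take the reaction as drawn, and read it with me: `Fc1ccc([N:9]=[N+:1]=[N-:6])cc1.CC(=O)N[C:8](C)=[CH2:2]>>CC(=O)N[C@@:8]1(C)[N:6]=[N:1][N:9](c2ccc(F)cc2)[CH2:2]1`.

What has to be made? Two bonds form, N9-C2 and N6-C8. Look at what they join. N9 is the azide nitrogen that carries the aryl ring with its fluorine, and N6 is the nitrogen at the far end of the azide. C2 is the methylene end of the carbon-carbon double bond. C8 is its other carbon, and it carries a methyl group and the nitrogen of the amide group.

And what has to be broken? As drawn, no bond comes apart entirely. C2-C8 drops to a single bond, and N9-N1 drops to a single bond. N1 stays joined to both of its neighbours, and the formal charges that you see on N1 and N6 are gone from the drawn product. C8 ends up with four different groups on it.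

As drawn, from left to right, this step is a 1,3-dipolar cycloaddition of an azide to an alkene.

At the saddle point, the reacting atoms form a ring of five atoms. That saddle point and the minima on both sides were optimised at B3LYP-D3(BJ)/def2-SVP, and every other level here is a single point on those geometries. Now you can put the open questions. How high is the barrier? What becomes of that number when you change the basis set, the functional, or both? And what becomes of the reaction energy?

Before any energy, you need the convention: here the level is B3LYP-D3(BJ)/def2-SVP in the gas phase, energies are told in electronic energy and a barrier is measured from the complex of the two partners, save where something else is named.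

Begin with a new basis set and the same functional. Set against B3LYP-D3(BJ)/def2-SVP, B3LYP-D3(BJ)/6-31G(d)//B3LYP-D3(BJ)/def2-SVP lowers the barrier, counted from the complex of the two partners, by 1.7 kcal/mol; both barriers are in electronic energy in the gas phase.

Now keep the basis set and take a new functional. Set against B3LYP-D3(BJ)/def2-SVP, PBE0-D3(BJ)/def2-SVP//B3LYP-D3(BJ)/def2-SVP moves the barrier, counted from the complex of the two partners, by 0.4 kcal/mol: the two values count as about the same; both barriers are in electronic energy in the gas phase.

The third level differs in both functional and basis set. Set against B3LYP-D3(BJ)/def2-SVP, ωB97X-D/def2-TZVP//B3LYP-D3(BJ)/def2-SVP raises the barrier, counted from the complex of the two partners, by 5.9 kcal/mol; both barriers are in electronic energy in the gas phase.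

And the barriers themselves? Take them in the same order, starting from the level of the geometries, which gives a barrier of 23.8 kcal/mol at B3LYP-D3(BJ)/def2-SVP in the gas phase, in electronic energy, above the complex of the two partners. Next on your list comes a barrier of 22.1 kcal/mol at B3LYP-D3(BJ)/6-31G(d)//B3LYP-D3(BJ)/def2-SVP in the gas phase, in electronic energy, above the complex of the two partners. The new functional on the same basis set brings a barrier of 23.4 kcal/mol at PBE0-D3(BJ)/def2-SVP//B3LYP-D3(BJ)/def2-SVP in the gas phase, in electronic energy, above the complex of the two partners. The third level closes the list with a barrier of 29.7 kcal/mol at ωB97X-D/def2-TZVP//B3LYP-D3(BJ)/def2-SVP in the gas phase, in electronic energy, above the complex of the two partners.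

What about the two ends of the path? Use the same order once more, and you start with a reaction energy of -17.8 kcal/mol at B3LYP-D3(BJ)/def2-SVP in the gas phase, in electronic energy, between the minima at the two ends of the path. Beside it you can write a reaction energy of -19.5 kcal/mol at B3LYP-D3(BJ)/6-31G(d)//B3LYP-D3(BJ)/def2-SVP in the gas phase, in electronic energy, between the minima at the two ends of the path. Then comes a reaction energy of -25.9 kcal/mol at PBE0-D3(BJ)/def2-SVP//B3LYP-D3(BJ)/def2-SVP in the gas phase, in electronic energy, between the minima at the two ends of the path. Your list ends with a reaction energy of -21.4 kcal/mol at ωB97X-D/def2-TZVP//B3LYP-D3(BJ)/def2-SVP in the gas phase, in electronic energy, between the minima at the two ends of the path.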